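In `C1CC1[N+:1](=[CH2:2])[O-:5].C/[N:7]=[CH:3]/CCC#N>>C[N:7]1[O:5][N:1](C2CC2)[CH2:2][C@@H:3]1CCC#N`, a cyclopropyl group sits on N1 of the nitrone, and N1 also bears O5 and the methylene end C2; N1 carries the formal positive charge and O5 the formal negative charge. In the imine, a methyl group sits on N7, while C3 bears one hydrogen and a chain of two methylene groups that ends in a cyano group. As drawn, from left to right, this step is a 1,3-dipolar cycloaddition of a nitrone to an imine. This way round is one of two ways in which these two partners could add; calculation alone does not settle which way such partners take in an experiment. Two bonds form. C2-C3 joins the methylene end of the nitrone to the imine carbon, and O5-N7 joins the nitrone oxygen to the imine nitrogen. C2-N1 drops to a single bond, and C3-N7 drops to a single bond. The new ring of the product has five members, with O5 between the two nitrogens, N1 and N7, and with C2 bonded to C3. Both formal charges are gone: N1 is neutral and bonded to O5, C2 and the cyclopropyl ring. C3, now a stereocentre, bears C2, N7, one hydrogen and the chain. Gas phase, electronic energies, barriers from the separated molecules; the geometries come from B3LYP-D3(BJ)/def2-SVP. This step's numbers are for its endo transition state. 22.5 kcal/mol at B3LYP-D3(BJ)/def2-SVP, 27.8 kcal/mol at B3LYP-D3(BJ)/def2-TZVP: this step's barrier moves by +5.3 kcal/mol between the two. The median move among 65 steps of its class computed alike is +5.2 kcal/mol; eight of ten are found in the span from +4.1 kcal/mol to +6.7 kcal/mol: this step lies inside that span. The barrier at B3LYP-D3(BJ)/def2-TZVP of a next step computed alike is estimated by its barrier at B3LYP-D3(BJ)/def2-SVP with the class's median added, give or take 1.5 kcal/mol: of the steps counted, eight of ten or more bear that out. With nothing added this step's barriers at B3LYP-D3(BJ)/def2-SVP and at B3LYP-D3(BJ)/def2-TZVP lie 5.3 kcal/mol apart; counting the median in, the sum is 27.7 kcal/mol, the distance 0.1 kcal/mol: within the allowance. This step is not among the 65 steps counted.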